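`CC(O)N=[C:1]=[O:6].C[CH3:8]`

Start with the ring of four reacting atoms at the saddle point, C1, O6, H8 and C8, and with the reaction that supplies them: `CC(O)N=[C:1]=[O:6].C[CH3:8]>>CC(O)/N=[C:1](\[OH:6])[CH2:8]C`. The class of this step gathers steps that start from two molecules, drawn from a public data set and recomputed at one level, in each of which, as here, a carbon-carbon bond forms, a hydrogen-oxygen bond forms, a carbon-hydrogen bond breaks and a carbon-oxygen double bond becomes a single bond. For the class it counts which bonds change and which of them share an atom, nothing else in the molecules; no member has more than 10 non-hydrogen atoms.

What do you have on the left? One molecule is an isocyanate, `CC(O)N=[C:1]=[O:6]`, and its partner is ethane, `C[CH3:8]`. In the isocyanate, C1 is the central carbon of a chain of three atoms: it carries a double bond to O6 and a double bond to nitrogen. That nitrogen is bonded to a carbon that bears a hydroxyl group, a methyl group and a hydrogen. Which atoms does ethane bring? C8 is one of its two carbons, and it bears H8, two further hydrogens and the methyl group. What changes between the two molecules? C8-H8 breaks, and H8 passes to O6, where O6-H8 forms as a new bond. C8-C1 forms as the new link between the two molecules, and C1-O6 drops to a single bond. And what is new in the product, `C[CH2:8]/[C:1]([OH:6])=N/C(C)O`? C1 now bears an ethyl group through C8 and a hydroxyl group through O6, beside its double bond to nitrogen.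

The two barriers are taken from the separated molecules; one level serves throughout, B3LYP-D3(BJ)/def2-SVP in the gas phase, for geometries and harmonic frequencies too; in this class two molecules meet at the saddle point. Vibrations keep half a quantum each even at absolute zero: the zero-point energy; its change on the way to the saddle point goes into the barrier. This step's barrier goes from 77.8 kcal/mol in electronic energy to 75.8 kcal/mol with zero-point energy: by -2.0 kcal/mol. 86 steps of the class are counted: their median correction is -2.0 kcal/mol, and four of five run from -2.9 kcal/mol to -1.0 kcal/mol; this step's correction lies inside that range. On a further step of the class take 2.0 kcal/mol off the electronic barrier and keep a margin of 1.0 kcal/mol: that held in at least four of five counted steps. Checked on this step itself: 75.8 kcal/mol from the rule, 75.8 kcal/mol from the calculation, a distance of 0.0 kcal/mol, inside the margin.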